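The question is how high the barrier of the step `O=[C:4]1[CH:7]=[C:9](c2ccccc2)[C@H:6]1C1OCCO1>>O=[C:4]=[CH:7]/[C:9](c1ccccc1)=[CH:6]/C1OCCO1` comes out, and how that number depends on where it is counted from, at which level and in which medium.

The ring on the left has four atoms: C4, C7, C9 and C6. C4 carries the carbonyl oxygen, and C7 carries one hydrogen. C9 carries a phenyl group, and C6 carries a dioxolanyl group and one hydrogen. C4-C6 breaks. C4-C7 rises to a double bond, C9-C6 rises to a double bond, and C7-C9 drops to a single bond. The step drawn here, read from left to right, is an electrocyclic ring opening of a cyclobutenone to a vinylketene.

From the structures one would expect the opening to gain from leaving the four-membered ring. One would expect it to pay for that by trading a normal carbonyl group for a less stable ketene and by losing a strong ring single bond. The phenyl group on C9 should conjugate with the new double bond to C6, and it should lower the energy of the product. It should also help the transition state somewhat. The forecaster reasoned that no strong donor sat directly on the breaking bond, so the barrier should escape any dramatic reduction. The forecaster concluded that the balance would leave the product above the reactant.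

What follows is electronic energy at ωB97M-V/def2-TZVP on geometries from B3LYP-D3(BJ)/def2-SVP in the gas phase wherever nothing else is named, with each barrier counted from the reactant at its lowest located minimum. The calculation finds a barrier in electronic energy above the reactant at its lowest located minimum at ωB97M-V/def2-TZVP//B3LYP-D3(BJ)/def2-SVP in the gas phase that comes to 28.6 kcal/mol. The blind forecast of 28.0 kcal/mol for the barrier in electronic energy above the reactant at its lowest located minimum at ωB97M-V/def2-TZVP//B3LYP-D3(BJ)/def2-SVP in the gas phase was 0.6 kcal/mol too low, which counts as a hit. Started from the end of the path itself, the count yields a barrier in electronic energy above the minimum at the reactant end of the path at ωB97M-V/def2-TZVP//B3LYP-D3(BJ)/def2-SVP in the gas phase that comes to 28.6 kcal/mol.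

The next thing to vary is the level, on unchanged geometries. With the saddle point and the minima on both sides kept as optimised at B3LYP-D3(BJ)/def2-SVP, the barrier in electronic energy above the reactant at its lowest located minimum in the gas phase comes to 26.6 kcal/mol at B3LYP-D3(BJ)/def2-SVP, 29.4 kcal/mol at PBE0-D3(BJ)/def2-SVP, 29.7 kcal/mol at ωB97X-D/6-311+G(d,p), 29.5 kcal/mol at ωB97X-D/def2-TZVP and 28.6 kcal/mol at ωB97M-V/def2-TZVP. Shift by shift, going from B3LYP-D3(BJ)/def2-SVP to PBE0-D3(BJ)/def2-SVP//B3LYP-D3(BJ)/def2-SVP, in electronic energy in the gas phase, raises the barrier, counted from the reactant at its lowest located minimum, by 2.8 kcal/mol. Next, going from B3LYP-D3(BJ)/def2-SVP to ωB97X-D/6-311+G(d,p)//B3LYP-D3(BJ)/def2-SVP, in electronic energy in the gas phase, raises the barrier, counted from the reactant at its lowest located minimum, by 3.1 kcal/mol. Then, going from B3LYP-D3(BJ)/def2-SVP to ωB97X-D/def2-TZVP//B3LYP-D3(BJ)/def2-SVP, in electronic energy in the gas phase, raises the barrier, counted from the reactant at its lowest located minimum, by 2.9 kcal/mol.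

The medium comes last. Going from the gas phase to a conductor-like polarizable continuum model of acetonitrile at B3LYP-D3(BJ)/def2-SVP, in electronic energy, raises the barrier, counted from the reactant at its lowest located minimum, by 1.3 kcal/mol. Alongside it, going from the gas phase to the SMD (solvation model based on density) continuum model of acetonitrile at B3LYP-D3(BJ)/def2-SVP, in electronic energy, raises the barrier, counted from the reactant at its lowest located minimum, by 1.8 kcal/mol. A further solvent supplies one more pair. Going from the gas phase to a conductor-like polarizable continuum model of toluene at B3LYP-D3(BJ)/def2-SVP, in electronic energy, moves the barrier, counted from the reactant at its lowest located minimum, by 0.7 kcal/mol, which counts as about the same. Then, going from the gas phase to the SMD (solvation model based on density) continuum model of toluene at B3LYP-D3(BJ)/def2-SVP, in electronic energy, raises the barrier, counted from the reactant at its lowest located minimum, by 1.3 kcal/mol.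

Where the step leads is the last question. The path ends with a reaction energy in electronic energy between the minima at the two ends of the path at ωB97M-V/def2-TZVP//B3LYP-D3(BJ)/def2-SVP in the gas phase that comes to 6.6 kcal/mol. It also carries a reaction energy in electronic energy between the minima at the two ends of the path at B3LYP-D3(BJ)/def2-SVP in the gas phase that comes to 6.4 kcal/mol. The two sides have a reaction energy in electronic energy between the separate, relaxed molecules of the two sides at ωB97M-V/def2-TZVP//B3LYP-D3(BJ)/def2-SVP in the gas phase that comes to 2.4 kcal/mol. The blind forecast of 3.0 kcal/mol for the reaction energy in electronic energy between the separate, relaxed molecules of the two sides at ωB97M-V/def2-TZVP//B3LYP-D3(BJ)/def2-SVP in the gas phase was 0.6 kcal/mol too high, which counts as a hit.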